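`[CH:6]#[N+:9][O-:4].C/[CH:1]=[N:2]/c1ccc(F)cc1`

What happens to this ring closure when the hydrogen on C6 is replaced by a methyl group?

Let us begin with the drawings. The hydrogen member is `[CH:6]#[N+:9][O-:4].C/[CH:1]=[N:2]/c1ccc(F)cc1>>C[C@@H:1]1[O:4][N:9]=[CH:6][N:2]1c1ccc(F)cc1`, and the methyl member is `C[C:6]#[N+:9][O-:4].C/[CH:1]=[N:2]/c1ccc(F)cc1>>C[C:6]1=[N:9][O:4][C@@H:1](C)[N:2]1c1ccc(F)cc1`. In both, C6 is joined to N9, and N9 carries O4. The other partner, `C/[CH:1]=[N:2]/c1ccc(F)cc1`, is the same in both members: C1 bears a methyl group and a hydrogen, while N2 bears a phenyl ring with fluorine opposite the nitrogen. Two bonds form, C6-N2 and O4-C1, while N2-C1 drops to a single bond and C6-N9 drops from a triple to a double bond. The product ring has five atoms: C1, N2, C6, N9 and O4.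

The group we changed stands directly on C6, an atom that gains a bond. The two members differ there and nowhere else. That leaves three questions. How high is each barrier? Does the new group alter the progress of the bond at C6, or of the bond at the other end of the partner? What happens to the charges on the reacting atoms?

Take the barrier now. The setting, unless another is named: electronic energy, ωB97M-V/def2-TZVP//B3LYP-D3(BJ)/def2-SVP, the gas phase, with a barrier measured from the separated molecules. In the calculation, from the hydrogen member to the methyl member the barrier in electronic energy above the separated molecules at ωB97M-V/def2-TZVP//B3LYP-D3(BJ)/def2-SVP in the gas phase goes down by 2.9 kcal/mol, from 11.6 kcal/mol to 8.7 kcal/mol.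

Next, look inside each transition state. Bond orders are Wiberg bond orders in the IAO basis and charges are IAO charges, at B3LYP-D3(BJ)/def2-SVP. We start with C6-N2, at the changed atom, and then turn to O4-C1: how far has each bond come? The two members are about the same in the share of its change in bond order that C6-N2 has made, the share of its change in bond order that O4-C1 has made, the charge on O4 and the charge on C1, all at the transition state. And where on the path does the saddle point stand? The transition state is early in both members.

Now compare the two ends of C6-N2. At the carbon end, the charge on C6 at the transition state of the methyl member, 0.10 e, is more positive than that at the transition state of the hydrogen member, -0.09 e. At the nitrogen end, the charge on N2 at the transition state of the hydrogen member, -0.22 e, is more positive than that at the transition state of the methyl member, -0.25 e.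

Where does the step end? The reaction energy in electronic energy between the separate, relaxed molecules of the two sides at ωB97M-V/def2-TZVP//B3LYP-D3(BJ)/def2-SVP in the gas phase for the hydrogen member, -43.6 kcal/mol, and that for the methyl member, -43.8 kcal/mol, are about the same.

One comparison remains, the barrier at the level used for the geometries. The barrier in electronic energy above the separated molecules at B3LYP-D3(BJ)/def2-SVP in the gas phase for the hydrogen member, 8.0 kcal/mol, is higher than that for the methyl member, 5.5 kcal/mol.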